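On seeing the reaction `C1N(CCN(C1)CCN(C[CH:2]=[CH2:6])[C@@H](c1ccc(OC)cc1)C)C.c1([C:5]#[N+:8][O-:7])ccc(F)cc1>>C(N(C[C@H:2]1[O:7][N:8]=[C:5](c2ccc(cc2)F)[CH2:6]1)[C@@H](c1ccc(OC)cc1)C)CN1CCN(CC1)C`, the forecaster thought the alkene essentially unactivated. The forecaster was shown the structures, the bonds that change, the method and the questions, and no number.

As drawn, the step is a cycloaddition of a nitrile oxide to a terminal alkene.

What do the structures themselves show? In the substrate, C2 and C6 make up the terminal alkene, and C2 carries a methylene group bound to a tertiary amine nitrogen. In the fluorophenyl nitrile oxide, C5 bears the fluorophenyl ring and is joined to N8, which carries O7. The new bonds are C6-C5 and C2-O7. The product holds a five-membered ring with one nitrogen and one oxygen in it.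

How high should the barrier be? The forecaster reasoned that the aminomethyl substituent on C2 would bring no strong electronic acceleration. It judged that the para fluorine would barely change the dipole. The forecaster concluded that the barrier would pay mainly for bending the linear dipole and distorting the alkene. The forecaster reasoned that this large, flexible amine could hold the dipole through contacts with its aromatic ring and nitrogen atoms. Some of that hold should be lost at the compact transition state, and that loss would raise the barrier.

How long should the new bonds be at the saddle point? The forecaster expected carbon-carbon bonding to the terminal carbon C6 to be the more advanced. It also expected C2-O7 to be the longer of the two, with oxygen approaching the more substituted carbon. The forecaster reasoned that carbon-oxygen separations in such structures would usually be longer.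

So how high is the barrier in the calculation? A neural network potential named OrbMol v2 supplied the structures and energies. The potential approximates ωB97M-V/def2-TZVPD. Geometries and energies both carry a correction from a small network taught on related steps at the potential's target DFT level. Counting starts at the complex of both partners, in gas-phase electronic energy. The calculation arrives at a barrier that comes to 20.1 kcal/mol. The blind guess of 16.0 kcal/mol for the barrier lies 4.1 kcal/mol under the calculated value. Only one starting arrangement and conformer of the partners was followed.

What about the energy of the whole step? The balance of the step is an energy change of -44.8 kcal/mol between the two end minima.

Next comes the structure of the saddle point. GFN2-xTB provided charges and Wiberg bond orders. The new bonds show a C6-C5 bond order of 0.27 in the transition structure and a C2-O7 bond order of 0.18. The bonds that the partners bring along show a C6-C2 bond order of 1.67, a C5-N8 bond order of 2.04 and an N8-O7 bond order of 1.38.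

How long are the new bonds? The product has C6-C5 of length 1.50 Å at the end of the path and C2-O7 at 1.45 Å at the product end of the path. The carbon-carbon contact comes next, with a C6-C5 separation of 2.17 Å in the transition state. The forecast of 2.25 Å for C6-C5 is 0.08 Å longer than the calculated value. For the carbon-oxygen contact, the computed structure shows C2-O7 at 2.31 Å at the saddle point. The forecast of 2.40 Å for C2-O7 is 0.09 Å longer than the calculated value.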